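`[CH:5]#[N+:4][S-:8].CN(c1ccccc1)[C:9]#[N:6]`

What does a trifluoromethyl group in place of the hydrogen on C5 do to the barrier and to the transition state of this ring formation?

The hydrogen member is drawn as `[CH:5]#[N+:4][S-:8].CN(c1ccccc1)[C:9]#[N:6]>>CN(c1ccccc1)[c:9]1[s:8][n:4][cH:5][n:6]1`. Its first reactant, `[CH:5]#[N+:4][S-:8]`, is a chain of C5, N4 and S8, with a triple bond between C5 and N4, hydrogen on C5 and sulfur at the end of the chain. In the other member this reactant is `FC(F)(F)[C:5]#[N+:4][S-:8]`, with the trifluoromethyl group on C5 and the chain otherwise unchanged. The second reactant, `CN(c1ccccc1)[C:9]#[N:6]`, is the same in both members: C9 bears a nitrogen with a methyl and a phenyl group, and N6 is the end atom of the triple bond to C9. The product `CN(c1ccccc1)[c:9]1[n:6][cH:5][n:4][s:8]1` holds a five-membered ring of one sulfur, two carbons and two nitrogens. Two bonds form, C5-N6 and S8-C9. The varied group sits directly on C5, an atom that gains a bond.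

How high is the barrier in each member? What happens to C5-N6, at the atom that carries the group, and what happens to S8-C9, at the other end of the chain?

The level is ωB97M-V/def2-TZVP//B3LYP-D3(BJ)/def2-SVP in the gas phase and the energies are given in electronic energy, unless something else is named; a barrier is counted from the separated molecules. In the calculation, going from the hydrogen member to the trifluoromethyl member lowers the barrier in electronic energy above the separated molecules at ωB97M-V/def2-TZVP//B3LYP-D3(BJ)/def2-SVP in the gas phase by 4.3 kcal/mol, from 9.5 kcal/mol to 5.2 kcal/mol.

Now the two transition states, one bond at a time. The group stands on C5. The bond to ask about next is C5-N6. In the optimised structures, C5-N6 at the transition state of the trifluoromethyl member, 1.96 Å, is shorter than that bond at the transition state of the hydrogen member, 2.02 Å. Then comes the bond at the sulfur end, S8-C9. Here S8-C9 at the transition state of the trifluoromethyl member, 3.04 Å, is longer than that bond at the transition state of the hydrogen member, 2.86 Å.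

How far has each bond come, and how evenly do the two change? The bond orders are of Wiberg's kind, in the IAO basis, at B3LYP-D3(BJ)/def2-SVP. On that measure, the two members are about the same in the share of its change in bond order that C5-N6 has made and the share of its change in bond order that S8-C9 has made, all at the transition state. As for the place on the path, the transition state is early in both members.

Where does the step end? As computed, the reaction energy in electronic energy between the separate, relaxed molecules of the two sides at ωB97M-V/def2-TZVP//B3LYP-D3(BJ)/def2-SVP in the gas phase for the hydrogen member, -65.5 kcal/mol, is higher than that for the trifluoromethyl member, -74.1 kcal/mol.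

Does the C5-N6 distance at the transition state go along with the barrier here?

In this pair the lower barrier in electronic energy above the separated molecules at ωB97M-V/def2-TZVP//B3LYP-D3(BJ)/def2-SVP in the gas phase goes with the shorter C5-N6 distance at the transition state.

One more pair of barriers remains. The calculation adds that the barrier in electronic energy above the separated molecules at B3LYP-D3(BJ)/def2-SVP in the gas phase for the trifluoromethyl member, 1.7 kcal/mol, is lower than that for the hydrogen member, 5.3 kcal/mol.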